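Here are the two starting molecules: `[H]/[N:6]=[C:11](\C)C(=C)C[NH:8][OH:4]` opens the first reaction and `C[C:7](=[C:12]=O)/[C:9](C)=[CH:2]/C` opens the second reaction. Read them slowly with me before anything happens.

Take the first reaction's molecule from one end to the other. N6 is an imine nitrogen: it carries one hydrogen and is doubly bonded to C11. C11 carries a methyl group and is joined to a carbon that bears a terminal methylene group through a double bond. From that carbon a saturated methylene group leads on to N8. N8 is the nitrogen of a hydroxylamine: it has one hydrogen of its own and a single bond to O4, and O4 holds H4. You have, then, an imine at one end of a short chain and a hydroxylamine at the other end. Count the bonds to hydrogen while you are there: one on N6, three in the methyl group, two on the terminal methylene, two on the saturated methylene, one on N8 and one on O4, ten altogether.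

What does it turn into? The product is `C=C1C[N@H+:8]([O-:4])[C@:11]1(C)[NH2:6]`. N8-C11 forms, and the chain is now a ring. That ring has four atoms, one nitrogen and three carbons, and the terminal methylene group still sits on one of the ring carbons. O4-H4 breaks and N6-H4 forms: the hydrogen leaves the oxygen and ends on the former imine nitrogen. C11-N6 drops to a single bond. At the end N6 is an amino group on C11, which keeps its methyl group; N8 keeps its hydrogen, has four bonds and a formal positive charge; O4 has a formal negative charge. Two bonds form and one breaks. Neither the ring nor the pair of formal charges was there at the start.

Now the second reaction's molecule. C7, C12 and the oxygen make up a ketene: C7 is doubly bonded to C12, and C12 is doubly bonded to oxygen. C7 also carries a methyl group and a single bond to C9. C9 carries a methyl group and is doubly bonded to C2, and C2 has one hydrogen and one methyl group. It is a ketene with an alkene attached directly to it, built of carbon, hydrogen and a single oxygen. The bonds to hydrogen: three methyl groups give nine, and C2 adds one, ten again.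

The product is `C[C:7]1=[C:9](C)[CH:2](C)[C:12]1=O`. C2-C12 forms, and the two ends of the four-carbon run meet. C7-C12 drops to a single bond, C7-C9 rises to a double bond, and C9-C2 drops to a single bond. The outcome is a ring of four carbons with one double bond inside it and a ketone carbonyl group on the ring. One bond forms and none breaks; every hydrogen stays on the carbon where it began.

Read off the drawings, the two have things in common. Each starts from an open chain and ends with a four-membered ring; each closes that ring by one new bond between atoms of the same molecule; each has ten bonds to hydrogen at the start. They part in much else. The first reaction's ring holds a nitrogen, its new ring bond joins nitrogen to carbon, a hydrogen changes its partner, and formal charges appear. The second reaction's ring is all carbon, its new bond joins carbon to carbon, double bonds shift around the skeleton, and the product is drawn free of formal charges.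

Set the two lists of changing bonds side by side: in the first reaction a hydrogen is among the atoms whose bonds form or break, in the second reaction none is; both start from one molecule and end as one. All barriers here stand at ωB97M-V/def2-TZVP on geometries from B3LYP-D3(BJ)/def2-SVP in the gas phase; each barrier is counted from the minimum at the reactant end of the path. Zero-point and thermal terms come from a frequency calculation at B3LYP-D3(BJ)/def2-SVP, at 298.15 K. The barrier of the first reaction, kind by kind, in kcal/mol: 27.2 (electronic energy), 25.0 (with zero-point energy), 24.4 (enthalpy), 26.2 (free energy, harmonic, 1 atm), 25.8 (free energy, low modes after Grimme, 1 M). The barrier of the second reaction, kind by kind, in kcal/mol: 22.9 (electronic energy), 21.6 (with zero-point energy), 21.4 (enthalpy), 21.7 (free energy, harmonic, 1 atm), 21.7 (free energy, low modes after Grimme, 1 M). A move of the standard state from 1 atm to 1 M changes neither free-energy barrier: one species goes in and one saddle point comes out in each reaction. Apart from the standard state, the last step moves the first reaction's barrier by -0.4 and the second's by 0.0 kcal/mol: the low modes' treatment after Grimme.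

For the closure in which H4 travels from O4 to N6, look at its relatives: among the 250 reactions from one molecule, where a hydrogen goes from oxygen to nitrogen, the zero-point step has a median of -3.2 and its first and last tenth at -4.1 and -2.3 kcal/mol: the first reaction's, -2.2 kcal/mol, lies above the last. The ketene closure has relatives too: the second reaction's zero-point step, -1.3 kcal/mol, lies between the first and the last tenth of the 2,894 reactions from one molecule with no hydrogen among the atoms whose bonds form or break, whose changing bonds close a ring of four: median -1.9, first and last tenth -3.3 and -0.8 kcal/mol. Put the hydroxylamine and the ketene next to each other again: adding zero-point energy moves the first reaction's barrier by -2.2 and the second reaction's by -1.3 kcal/mol: the first reaction's step is the lower by 0.9 kcal/mol. Count the bonds to hydrogen off the drawings, ten in each starting molecule, and keep the tally in mind: the first reaction has ten modes above 2,500 cm-1 in the reactant and nine at the saddle point; the second has ten and ten; in both the first count equals the number of bonds to hydrogen atoms. O4-H4 is the bond to hydrogen that breaks, and the modes above 2,500 cm-1 move the first reaction's barrier by -5.0 and the second's by 0.0 kcal/mol: the first reaction's part is the lower by 5.0 kcal/mol; all other modes together move the first's by +2.8 and the second's by -1.3 kcal/mol. How does our pair sit among others of its kind? As in 79 of 100 pairs of this kind, the reaction with a hydrogen among the atoms whose bonds form or break has the lower zero-point step. The modes above 2,500 cm-1 are the stretches of the bonds to hydrogen; in the first reaction the hydrogen whose bond breaks has no such stretch at the saddle point, and that stretch's zero-point energy comes off the barrier. With both ring closures laid side by side again, counted as the first reaction's barrier less the second's, the gap is +4.3 kcal/mol in electronic energy and +4.1 kcal/mol in free energy (low modes after Grimme, 1 M): it has moved by no more than 1.0 kcal/mol.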